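Start with the ring in which the bonds change: at the transition state of `c1ccc(C/[CH:3]=[S+:7]/[O-:2])cc1.CC(=O)[C:5]#[CH:9]>>CC(=O)[C:5]1=[CH:9][C@@H:3](Cc2ccccc2)[S:7][O:2]1`, the reacting atoms form a ring of five, and those atoms are C3, S7, O2, C5 and C9. What do you have on the left of the arrow? One partner carries a chain of three atoms, C3, S7 and O2, with a double bond from C3 to S7, a positive formal charge on S7 and a negative formal charge on O2. C3 also holds one hydrogen and a benzyl group, that is, a methylene linked to a phenyl ring. The other partner is a ketone of four carbons with a terminal triple bond: C9 is the end carbon with its hydrogen, and C5 is the inner carbon, which bears the acetyl group.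

Which ends meet? Read the labels on the right of the arrow. C3 is joined to C9 and O2 is joined to C5, so two new bonds form, C3-C9 and O2-C5. And what becomes of the bonds already there? C3-S7 drops to a single bond, and C9-C5 drops from a triple to a double bond. The product as drawn has a five-membered ring, running C3, C9, C5, O2, S7 and back to C3, and it carries no formal charge on S7 or O2. The acetyl group stands on C5 outside the ring, with its carbonyl untouched. C9 keeps its hydrogen. C3 is a stereocentre as drawn, bearing hydrogen, the benzyl group, C9 and S7.

How high is the barrier of this step? No structure was relaxed in a solvent: each number there rests on single points at the gas-phase geometries and is set against the gas phase; energies are electronic, at B3LYP-D3(BJ)/def2-SVP, the barrier counted from the complex of the two partners; 0.5 kcal/mol or less counts as about the same. The calculation finds a barrier of 17.8 kcal/mol in the gas phase. For acetonitrile, the conductor-like model lowers the barrier by 0.9 kcal/mol; SMD lowers it by 1.4 kcal/mol. For toluene, the conductor-like model lowers the barrier by 0.4 kcal/mol; SMD lowers it by 1.1 kcal/mol: the first counts as about the same as in the gas phase. Between the two solvents in the conductor-like model the barrier differs by 0.5 kcal/mol, which counts as about the same. By charge is meant the IAO charge. The labelled atoms are, as drawn, C3, S7 and O2 of the one partner and C5 and C9 of the other, and at them C3-C9 and O2-C5 form, C3-S7 drops to a single bond, and C9-C5 drops from a triple to a double bond. At the transition state the labelled atoms bear 0.39 e less charge, signs aside, than at the reactant end of the path. Of every 100 steps computed alike whose labelled atoms bear over 0.10 e less charge, signs aside, at the transition state, acetonitrile in the conductor-like model lowers the barrier in 31, leaves it about the same in 38 and raises it in 31: this step is one of the 31 with the lower barrier; in SMD acetonitrile lowers this step's barrier. With the geometries unchanged, a better level, ωB97M-V/def2-TZVP, gives this step a gas-phase barrier of 24.9 kcal/mol.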